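Note to self, ring closure to file away. Groups first, from the step as drawn, `COC(OC)/[C:1](=[N:3]\C)[C:5](C)=[N+:6]=[N-:8]>>COC(OC)[c:1]1[n:3](C)[n:8][n:6][c:5]1C`: a methyl group on N3, a dimethoxymethyl group on C1 and a methyl group on C5. The step drawn here, read from left to right, is a ring closure of an alpha-diazoimine to a 1,2,3-triazole. The left side is one open-chain molecule. C1 is the imine carbon, double-bonded to N3, and a single bond joins it to C5, the diazo carbon. The diazo unit runs on from C5 through N6, which carries the formal plus charge, to the terminal atom N8, which carries the formal minus charge. The stretch N3, C1, C5, N6, N8 is the one that closes up. The right side is again a single molecule, the triazole, neutral as drawn and built around a five-membered ring. The one new bond is N3-N8, between the imine nitrogen and the terminal diazo nitrogen, and it closes the ring. No bond breaks. N8 has one neighbour on the left side and two on the right. N3 has two neighbours on the left side and three on the right. As drawn, N3-C1 drops to a single bond, and so does C5-N6. C1-C5 rises to a double bond, and that double bond is now part of the ring. The level is B3LYP-D3(BJ)/def2-SVP in the gas phase, for geometries and harmonic frequencies too; the class is one in which one molecule becomes another; each reaction energy is the difference between the reactant and the product, each at its lowest located minimum: what the product side has, less what the reactant side has; 298.15 K, every species an ideal gas at 1 atm. This step's reaction energy is -28.9 kcal/mol in electronic energy and -25.6 kcal/mol in free energy: a correction of +3.3 kcal/mol. +1.7 kcal/mol is the entropy term by itself: with the count of molecules unchanged, translation carries over and rotation nearly so; the remaining +1.6 kcal/mol of the correction comes from zero-point energy and thermal enthalpy. Class aside, over 14,077 computed steps in which one molecule becomes another, none larger than 26 non-hydrogen atoms, 0.0 kcal/mol is the median correction, and from -1.7 kcal/mol to +2.8 kcal/mol lie four in five; where no class is known, nothing is added to the electronic reaction energy; keep a margin of 2.8 kcal/mol. Among 92 counted steps of this class the median correction is +3.1 kcal/mol; +2.3 kcal/mol to +3.7 kcal/mol holds four in five; this step lies inside that range. For a further step of the class: add 3.1 kcal/mol to its electronic reaction energy to obtain the one in free energy; margin 0.8 kcal/mol, as far as that range reaches from the median; the margins told here describe the correction's spread, not the reaction energy's accuracy. On this step the coarser rule adds nothing: -28.9 kcal/mol against -25.6 kcal/mol computed, 3.3 kcal/mol apart, outside the coarser rule's margin of 2.8 kcal/mol. With the class's median instead, -28.9 kcal/mol plus 3.1 kcal/mol makes -25.8 kcal/mol, 0.2 kcal/mol away from the computed -25.6 kcal/mol, inside the class's margin of 0.8 kcal/mol; of the two the class's rule lands nearer.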